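`Cl[c:7]1o[cH:1][cH:6][cH:3]1.C1CC1[CH:8]=[O:4]>>Cl[C@:7]12O[C@H:1]([CH:6]=[CH:3]1)[C@@H:8](C1CC1)[O:4]2`

`CO[c:7]1o[cH:1][cH:6][cH:3]1.C1CC1[CH:8]=[O:4]>>CO[C@:7]12O[C@H:1]([CH:6]=[CH:3]1)[C@@H:8](C1CC1)[O:4]2`

Each of the two reactions drawn here, read from left to right, is a hetero-Diels-Alder reaction of a diene with a heterodienophile.

Both reactions use the same heterodienophile, cyclopropanecarbaldehyde, with C8 as its carbonyl carbon and O4 as its carbonyl oxygen; the three-membered ring on C8 takes no part in the bond changes as drawn. The diene in each case is a furan ring, in which the unlabelled ring oxygen links C1 to C7 and the diene runs C1, C6, C3, C7. In the chloro member and the methoxy member alike, two bonds form, C1-C8 and C7-O4, and no bond breaks as drawn. C8-O4, C1-C6 and C3-C7 each drop to a single bond, while C6-C3 rises to a double bond. One group is changed: C7 carries a chlorine atom in the chloro member and a methoxy group, attached through its oxygen, in the methoxy member. This group therefore sits directly on a reacting atom, one end of the new C7-O4 bond. Each product is bicyclic: the furan oxygen bridges C1 and C7 across a new six-membered ring of C1, C6, C3, C7, O4 and C8, and C8 keeps its cyclopropyl group.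

No lower barrier is named where the two lie within 1.0 kcal/mol; the zero of both barriers is the separated molecules; one set of geometries, from B3LYP-D3(BJ)/def2-SVP, serves both levels; the kind of energy and the medium stay the same throughout: electronic energy, in the gas phase.

At M06-2X/def2-TZVP the calculation gives 29.0 kcal/mol for the chloro member and 20.8 kcal/mol for the methoxy member; between the two lies a gap of 8.2 kcal/mol, the methoxy member being the lower.

At ωB97M-V/def2-TZVP, the chloro member has a barrier of 27.0 kcal/mol and the methoxy member one of 18.6 kcal/mol: the methoxy member has the lower barrier, by 8.4 kcal/mol.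

Between M06-2X/def2-TZVP and ωB97M-V/def2-TZVP the two barriers move by -2.0 kcal/mol (the chloro member) and -2.2 kcal/mol (the methoxy member); with its sign, as the methoxy member's barrier less the chloro member's, the gap reads -8.2 kcal/mol and then -8.4 kcal/mol: a move of 0.2 kcal/mol.

Across 527 counted pairs of 530 reactions in this class, the same change of level moves a barrier by 0.5 kcal/mol in the median and a pair's gap by 0.2 kcal/mol, sizes without sign; eight of ten gaps move by 0.4 kcal/mol or less; among the 379 pairs with a called gap at M06-2X/def2-TZVP the order is the same at ωB97M-V/def2-TZVP for 361, the other way round for none and too close to call for 18; this pair is one of those counted.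

If a further pair of this class is in question, the gap at ωB97M-V/def2-TZVP is estimated as the gap at M06-2X/def2-TZVP, plus or minus 0.4 kcal/mol in eight cases of ten; the barriers themselves move at least twice as far: 0.5 kcal/mol in the median against 0.2 kcal/mol; none of these numbers says how accurate either level is.

For this pair the gap's move is 0.2 kcal/mol: within the 0.4 kcal/mol that covers eight cases of ten; the pair's order holds: the methoxy member has the lower barrier at M06-2X/def2-TZVP and at ωB97M-V/def2-TZVP.

How often such an estimate holds was counted on some computed cases of the class; for further cases it may hold less often.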